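`CC[N+:3](=[CH2:2])[C-:5](C#N)[C:9](C1CCCC1)=[O:7]`

An ethyl group is bonded to N3, a cyano group to C5 and a cyclopentyl group to C9 in the reaction as drawn, `CC[N+:3](=[CH2:2])[C-:5](C#N)[C:9](C1CCCC1)=[O:7]>>CC[N:3]1[CH2:2][O:7][C:9](C2CCCC2)=[C:5]1C#N`. As drawn, from left to right, this step is a ring closure of an acyl azomethine ylide to a 4-oxazoline. The reactant `[CH2:2]=[N+:3](CC)[C-:5](C#N)[C:9](=[O:7])C1CCCC1` carries a formal positive charge on N3 and a formal negative charge on C5, and it is neutral overall. N3 is joined to C2, a methylene end, by a double bond and to C5 by a single bond. C5 is bonded to the carbonyl carbon C9, whose oxygen is O7. In the reactant, C2 has N3 as its only partner among the heavy atoms, and O7 has only C9. One new bond is drawn: C2-O7 forms, joining the methylene end to the carbonyl oxygen. N3-C2 drops to a single bond. C9-O7 drops to a single bond. C5-C9 rises to a double bond. The product `CC[N:3]1[CH2:2][O:7][C:9](C2CCCC2)=[C:5]1C#N` bears no formal charges. Its new five-membered ring holds N3, C2, O7, C9 and C5 in that sequence. The level is B3LYP-D3(BJ)/def2-SVP throughout, and the kind of energy is electronic; every barrier is taken from the reactant at its lowest located minimum; the structures are the gas-phase ones throughout, and a solvent model is laid on them in single-point calculations. In the gas phase this step's barrier is 10.0 kcal/mol; in a conductor-like polarizable continuum model of toluene it is 10.2 kcal/mol, and the shift is +0.2 kcal/mol. In the class as counted, 55 steps, the median of the shifts is +0.6 kcal/mol, and +0.2 kcal/mol to +1.0 kcal/mol is the span of eight in ten; this step is one of the counted; it lies at the lower edge of that span. Where a further step of this class comes in, the class's rule gives that step's barrier in the conductor-like model of toluene as the one in the gas phase plus 0.6 kcal/mol, in most cases within 0.4 kcal/mol (so far does the span reach from its median); that margin is on the change of medium alone; the margin of this class is larger than half of its median shift (0.4 kcal/mol against 0.6 kcal/mol): in eight of ten counted steps the barrier shifts the same way, by +0.2 kcal/mol at one end and +1.0 kcal/mol at the other, so the class gives the direction and not the size. Worked through for this step, 10.0 kcal/mol plus 0.6 kcal/mol equals 10.6 kcal/mol; the barrier computed in the conductor-like model of toluene is 10.2 kcal/mol, so that 0.4 kcal/mol lies between the two, inside the margin; with nothing added the gap would be 0.2 kcal/mol: on this step the rule does worse than leaving the barrier as it is.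

How often such an estimate holds was counted on some computed cases of the class; for further cases it may hold less often.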